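`C/[C:3](c1ccccc1Cl)=[S+:9]\[O-:6].FC(F)(F)[C:4]#[CH:7]`

Let us start with what is on the board. On one side C3 carries a methyl group and an ortho-chlorophenyl group, and it is double-bonded to S9, which bears the positive charge and holds O6 with the negative one. On the other side stands a terminal alkyne: C7 carries a hydrogen and C4 carries the trifluoromethyl group. The step as drawn is `C/[C:3](c1ccccc1Cl)=[S+:9]\[O-:6].FC(F)(F)[C:4]#[CH:7]>>C[C@:3]1(c2ccccc2Cl)[S:9][O:6][C:4](C(F)(F)F)=[CH:7]1`.

As drawn, from left to right, this step is a 1,3-dipolar cycloaddition of a sulfine (a thiocarbonyl oxide) to an alkyne.

Two bonds form, C3-C7 and O6-C4, and a ring of five atoms closes: C3, S9, O6, C4 and C7. In that ring C3-S9 drops to a single bond, and C7-C4 stands as a double bond.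

What should the climb cost? One would expect a price for bending the dipole and pyramidalising C3. The forecaster reasoned that the methyl and ortho-chlorophenyl groups would stabilise the sulfine by conjugation and that this would raise that price. The forecaster judged the terminal alkyne a poor partner because the new ring double bond would be forced to be planar in a small ring, but that reason is mistaken: a double bond is naturally planar and fits a ring of this size with little strain. For the overall energy, the forecaster reasoned that two strong sigma bonds would replace one alkyne pi bond and one weak carbon-sulfur pi bond. It argued that a neutral ring would replace the charge-separated sulfine. The forecaster judged that the weak sulfur-oxygen bond of the ring would give some of this back. The forecaster expected an exothermic step.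

How high is the climb? Barriers are counted from the separated molecules; unless something else is named they are given in electronic energy, in the gas phase, at ωB97M-V/def2-TZVP//B3LYP-D3(BJ)/def2-SVP. The calculation finds a 19.5 kcal/mol barrier in electronic energy above the separated molecules at ωB97M-V/def2-TZVP//B3LYP-D3(BJ)/def2-SVP in the gas phase. The blind forecast of 19.0 kcal/mol for the barrier in electronic energy above the separated molecules at ωB97M-V/def2-TZVP//B3LYP-D3(BJ)/def2-SVP in the gas phase came out 0.5 kcal/mol too low, which counts as a hit.

Now we walk through the kinds of energy. Zero-point energy is the vibrational energy that a molecule keeps even in its lowest vibrational state. With that term in, we have a 20.2 kcal/mol barrier in electronic energy with zero-point energy above the separated molecules at ωB97M-V/def2-TZVP//B3LYP-D3(BJ)/def2-SVP in the gas phase. Enthalpy brings us to a 19.7 kcal/mol barrier in enthalpy above the separated molecules at ωB97M-V/def2-TZVP//B3LYP-D3(BJ)/def2-SVP in the gas phase. Free energy enters next, as a 33.4 kcal/mol barrier in free energy (harmonic, 1 atm) above the separated molecules at ωB97M-V/def2-TZVP//B3LYP-D3(BJ)/def2-SVP in the gas phase. Treating the low modes gives a 34.1 kcal/mol barrier in free energy (low modes after Grimme, 1 atm) above the separated molecules at ωB97M-V/def2-TZVP//B3LYP-D3(BJ)/def2-SVP in the gas phase. The other standard state gives a 31.5 kcal/mol barrier in free energy (harmonic, 1 M) above the separated molecules at ωB97M-V/def2-TZVP//B3LYP-D3(BJ)/def2-SVP in the gas phase. Both changes at once give a 32.2 kcal/mol barrier in free energy (low modes after Grimme, 1 M) above the separated molecules at ωB97M-V/def2-TZVP//B3LYP-D3(BJ)/def2-SVP in the gas phase.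

Now we keep the geometries and change the method. With the saddle point and the minima on both sides kept as optimised at B3LYP-D3(BJ)/def2-SVP, the barrier in electronic energy above the separated molecules in the gas phase comes to 11.0 kcal/mol at B3LYP-D3(BJ)/def2-SVP, 10.3 kcal/mol at PBE0-D3(BJ)/def2-SVP, 17.5 kcal/mol at ωB97X-D/6-311+G(d,p), 15.2 kcal/mol at ωB97X-D/def2-SVP and 19.5 kcal/mol at ωB97M-V/def2-TZVP. We take the shifts one at a time. Going from B3LYP-D3(BJ)/def2-SVP to PBE0-D3(BJ)/def2-SVP//B3LYP-D3(BJ)/def2-SVP, in electronic energy in the gas phase, moves the barrier, counted from the separated molecules, by 0.7 kcal/mol, which counts as about the same. Then, going from B3LYP-D3(BJ)/def2-SVP to ωB97X-D/def2-SVP//B3LYP-D3(BJ)/def2-SVP, in electronic energy in the gas phase, raises the barrier, counted from the separated molecules, by 4.2 kcal/mol. Finally, going from B3LYP-D3(BJ)/def2-SVP to ωB97X-D/6-311+G(d,p)//B3LYP-D3(BJ)/def2-SVP, in electronic energy in the gas phase, raises the barrier, counted from the separated molecules, by 6.5 kcal/mol.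

The surrounding medium comes last. Going from the gas phase to a conductor-like polarizable continuum model of acetonitrile at B3LYP-D3(BJ)/def2-SVP, in electronic energy, raises the barrier, counted from the separated molecules, by 1.3 kcal/mol. The second acetonitrile model is next: going from the gas phase to the SMD (solvation model based on density) continuum model of acetonitrile at B3LYP-D3(BJ)/def2-SVP, in electronic energy, moves the barrier, counted from the separated molecules, by 0.5 kcal/mol, which counts as about the same. Toluene follows on the board. Going from the gas phase to a conductor-like polarizable continuum model of toluene at B3LYP-D3(BJ)/def2-SVP, in electronic energy, moves the barrier, counted from the separated molecules, by 0.8 kcal/mol, which counts as about the same. Going from the gas phase to the SMD (solvation model based on density) continuum model of toluene at B3LYP-D3(BJ)/def2-SVP, in electronic energy, moves the barrier, counted from the separated molecules, by 0.6 kcal/mol, which counts as about the same.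

Where does the step lead? The path ends with a -48.1 kcal/mol reaction energy in electronic energy between the minima at the two ends of the path at ωB97M-V/def2-TZVP//B3LYP-D3(BJ)/def2-SVP in the gas phase. We also have a -54.0 kcal/mol reaction energy in electronic energy between the minima at the two ends of the path at B3LYP-D3(BJ)/def2-SVP in the gas phase. We close on a -55.8 kcal/mol reaction energy in electronic energy between the separate, relaxed molecules of the two sides at ωB97M-V/def2-TZVP//B3LYP-D3(BJ)/def2-SVP in the gas phase. The blind forecast of -38.0 kcal/mol for the reaction energy in electronic energy between the separate, relaxed molecules of the two sides at ωB97M-V/def2-TZVP//B3LYP-D3(BJ)/def2-SVP in the gas phase came out 17.8 kcal/mol too high.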